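Two open-chain molecules meet in `CO/[CH:1]=[CH:2]/[CH:5]=[CH2:9].COC[CH:8]=[O:4]>>COC[C@@H:8]1[CH2:9][CH:5]=[CH:2][C@H:1](OC)[O:4]1`: a conjugated diene with a methoxy group on one terminal carbon, and an aldehyde with a methoxymethyl group on its carbonyl carbon. The product is a six-membered ring holding one oxygen and one double bond. Two bonds form, C9-C8 and C1-O4. As to names, partner A is `[CH2:9]=[CH:5]/[CH:2]=[CH:1]/OC`, which bears C1, C2, C5 and C9, and partner B is `COC[CH:8]=[O:4]`, which bears O4 and C8. In the calculation the reactant end of the path is one complex in which the two partners lie side by side.

The IAO charges on the labelled atoms, at B3LYP-D3(BJ)/def2-SVP, in e, each at the reactant end of the path, at the transition state and at the product end: C9 -0.32, -0.31, -0.26; C5 -0.12, -0.06, -0.12; C2 -0.26, -0.23, -0.18; C1 0.09, 0.20, 0.27; C8 0.27, 0.18, 0.10; O4 -0.36, -0.51, -0.42.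

O4 is the carbonyl oxygen of the aldehyde and becomes the ring oxygen of the product; on the way to the transition state O4 has become more negative by 0.15 e: the largest such shift among the labelled atoms. C1 is the diene carbon that carries the methoxy group, and in the product it sits between two oxygen atoms; among the labelled atoms C1 has become more positive by 0.11 e on the way to the transition state, more than any other.

Once more in the order reactant end of the path, transition state, product end, the bonds that change have these Wiberg orders (IAO basis, at B3LYP-D3(BJ)/def2-SVP): C9-C8 0.00, 0.49, 0.99; C1-O4 0.00, 0.23, 0.95; C5-C2 1.11, 1.43, 1.91; C9-C5 1.88, 1.38, 1.03; C2-C1 1.71, 1.39, 0.99; C8-O4 1.94, 1.45, 0.94.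

C9 is the unsubstituted methylene end of the diene and C8 the carbonyl carbon, whereas C1-O4 joins the methoxy-bearing carbon to the carbonyl oxygen; of the bonds that form or break, C9-C8, which forms, has come furthest at the transition state, 50% of its change in bond order, and C1-O4, which forms, least, 24%. Partner A has to bring its two terminal carbons, C1 and C9, within reach of the carbonyl group of partner B, and to reach its shape at the transition state partner A needs 25.2 kcal/mol of electronic energy and partner B 17.7 kcal/mol at B3LYP-D3(BJ)/def2-SVP in the gas phase: the larger part of the distortion is partner A's. Against this cost the calculation sets an electronic interaction energy of -29.1 kcal/mol between the two distorted partners at the transition state at B3LYP-D3(BJ)/def2-SVP in the gas phase. Added up over the changing bonds that end at one atom, the Wiberg orders at the reactant end of the path, at the transition state and at the product end come to: O4 (C1-O4 and C8-O4): 1.94, 1.68, 1.89, lowest at the transition state; C1 (C1-O4 and C2-C1): 1.71, 1.62, 1.94, at the transition state neither lowest nor highest by as much as 0.10. For the closure of the ring through C9-C8 and C1-O4 the computed result is a barrier in electronic energy above the separated molecules at ωB97M-V/def2-TZVP//B3LYP-D3(BJ)/def2-SVP in the gas phase that comes to 18.9 kcal/mol.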